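`C[N-:7][N+:1]#[C:5]C(F)(F)F.C[CH:8]=[CH2:4]>>C[N:7]1[N:1]=[C:5](C(F)(F)F)[CH2:4][C@@H:8]1C`

`C[N-:7][N+:1]#[C:5]C(F)(F)F.CC(=O)N[CH:8]=[CH2:4]>>CC(=O)N[C@@H:8]1[N:7](C)[N:1]=[C:5](C(F)(F)F)[CH2:4]1`

One class holds both reactions shown: taken from left to right as drawn, either one is a 1,3-dipolar cycloaddition of a nitrile imine to an alkene.

Same in both: the left-hand side holds the nitrile imine, with a methyl group on N7 and the trifluoromethyl group on C5. N1 sits between N7 and C5 and carries the positive formal charge; N7 carries the negative one. Beside it on the left stands an alkene whose double bond joins C8 and C4, with C4 as the methylene end. The right-hand side of each reaction is one molecule, a five-membered ring running N7, N1, C5, C4, C8, and it carries no formal charges. Note for later, valid for both members: the right-hand side has two new bonds, C5-C4 and N7-C8, and these close the ring. No pair of atoms bonded on the left ends up unbonded on the right. C4-C8 drops to a single bond. C5-N1 is a triple bond on the left and a double bond on the right.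

The one changed group stands on C8: a methyl group in the methyl member, and in the acetamido member an acetamido group, bonded to C8 through its nitrogen atom. C8 is an atom whose bonds change, and the group sits directly on it on both sides: on the alkene carbon on the left, on the ring carbon bonded to N7 and C4 on the right.

Neither kind of energy has structures of its own: structures and harmonic frequencies are those of B3LYP-D3(BJ)/def2-SVP; the four reaction energies are computed at B3LYP-D3(BJ)/def2-SVP for the gas phase; lower means further towards the negative; at 1.0 kcal/mol or less apart, two reaction energies are too close to call; right-hand side less left-hand side, taken between the separate, relaxed molecules of the two sides: that is either member's reaction energy; in the zero-point-corrected energy each molecule's electronic energy is raised by the zero-point energy of its harmonic vibrations. The methyl member's reaction energy in electronic energy amounts to -71.5 kcal/mol, the acetamido member's to -69.8 kcal/mol; the difference comes to 1.7 kcal/mol, and the lower value belongs to the methyl member. In the zero-point-corrected energy, -66.4 kcal/mol is computed as the reaction energy of the methyl member, -65.0 kcal/mol as that of the acetamido member; the methyl member's reaction energy is the lower of the two, by 1.4 kcal/mol. The difference, the acetamido member's reaction energy less the methyl member's, is what a formal exchange would cost or give: the acetamido member's reaction forwards together with the methyl member's backwards. On going from electronic energy to the zero-point-corrected energy the reaction energy of the methyl member shifts by +5.1 kcal/mol, the one of the acetamido member by +4.8 kcal/mol; the difference between the two changes by 0.3 kcal/mol, from +1.7 kcal/mol to +1.4 kcal/mol. The count for this class covers 149 pairs built from 178 reactions: one reaction energy shifts by 5.7 kcal/mol and a pair's difference by 0.3 kcal/mol (median sizes); in eight pairs out of ten the difference changes by 0.5 kcal/mol at most; for the 101 pairs that can be ranked in electronic energy, the ranking in the zero-point-corrected energy is the same in 97, reversed in none and too close to call in 4; that count includes this pair. On a further pair from this class, the difference in electronic energy serves as the estimate in the zero-point-corrected energy, to within 0.5 kcal/mol eight times out of ten; the ranking is kept in 97 of 101 ranked pairs; one reaction energy alone shifts by 5.7 kcal/mol in the median, at least double the 0.3 kcal/mol of a difference; the counts compare one setting with the other and give no verdict on the harmonic treatment. For this pair the rule is off by 0.3 kcal/mol, a miss within the 0.5 kcal/mol that covers eight pairs in ten; and the methyl member keeps the lower reaction energy from electronic energy to the zero-point-corrected energy.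

How often such an estimate holds was counted on some computed cases of the class; for further cases it may hold less often.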